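`C[C:1](=O)[C:3](=[O:8])[C:4](N)=O`

How far does the barrier of this step, the loss of carbon monoxide from a chain of carbonyl groups, shift between two kinds of calculation on the same geometries, and what should I allow for on a next step of its class?

Look at the groups on the reacting atoms. C3 is a ketone carbon, and both its neighbours are carbonyl carbons too: C1 bears a methyl group and an oxygen, and C4 bears an amino group and an oxygen, as a primary amide. The reaction as drawn is `C[C:1](=O)[C:3](=[O:8])[C:4](N)=O>>[O+:8]#[C-:3].C[C:1](=O)[C:4](N)=O`. The steps of one class all share one pattern of changing bonds between the same elements; in this step a carbon-carbon bond forms, two carbon-carbon bonds break and a carbon-oxygen double bond becomes a triple bond; the members are steps that start from one molecule, taken from two public data sets and computed anew. The class takes in which changing bonds share an atom and leaves out all else in a structure; in size the members go up to 10 non-hydrogen atoms.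

Now the step itself. The reactant is an open chain of four carbons, with O8 on C3. C3 leaves the chain with O8: C3-C1 breaks and C3-C4 breaks. C3-O8, drawn as a double bond in the reactant, is the triple bond of carbon monoxide, with a formal negative charge on C3 and a formal positive charge on O8. The new bond is C4-C1, which forms between the two carbons that flanked C3. It gives the second product, a chain of three carbons in which a ketone carbon is joined directly to an amide carbon. At the saddle point, C1, C3 and C4 are the three labelled atoms that form a ring, and O8 lies outside it.

Gas phase, electronic energies, barriers from the minimum at the reactant end of the path; the geometries come from B3LYP-D3(BJ)/def2-SVP. This step's barrier reads 47.1 kcal/mol at B3LYP-D3(BJ)/def2-SVP and 48.2 kcal/mol at ωB97M-V/def2-TZVP, a move by +1.1 kcal/mol. For that change the class's median is +1.0 kcal/mol over 37 steps computed alike; eight of ten lie between -2.5 kcal/mol and +5.0 kcal/mol; this step lies inside that span. Here the allowance outweighs the class's median move, +1.0 kcal/mol; for a next step computed alike expect the barrier at ωB97M-V/def2-TZVP within 4.0 kcal/mol of its barrier at B3LYP-D3(BJ)/def2-SVP plus the class's median: it held in eight of ten or more of these steps. This step's own barriers, 47.1 kcal/mol at B3LYP-D3(BJ)/def2-SVP and 48.2 kcal/mol at ωB97M-V/def2-TZVP, differ by 1.1 kcal/mol; the class's median added gives a sum of 48.1 kcal/mol, 0.1 kcal/mol away: within the allowance. This step is itself among the 37 steps counted.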